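The alkene `[CH2:5]=[C:10](C)C(F)F` carries a methyl group and a difluoromethyl group on C10, and its other end, C5, is a bare methylene. The partner of the methyl member is `CC(=O)OO`, and that of the 4-chlorophenyl member is `O=C(OO)c1ccc(Cl)cc1`. The methyl member, labelled, runs `C[C:10](C(F)F)=[CH2:5].C[C:1](=[O:9])[O:6][OH:2]>>C[C@@:10]1(C(F)F)[CH2:5][O:2]1.C[C:1]([OH:9])=[O:6]`.

Which bonds have to change? C5-O2 and C10-O2 form, H2-O9 forms, and O2-H2 and O2-O6 break. The alkene is the same in both members.

Where does the varied group stand? It sits on C1. C1 keeps both its oxygens, O9 and O6, each of which gains or loses a bond. O2 stands one atom beyond O6.

What might such a remote change do? The forecaster reasoned that an aryl ring with a para chlorine would withdraw electrons from the carbonyl. It reasoned that a methyl group would be a mild donor and would leave O2 a poorer electrophile. The forecaster judged that the effect would weaken on its way through two oxygen atoms. It expected the 4-chlorophenyl member to have the lower barrier, and it guessed a figure for the gap.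

The level is ωB97M-V/def2-TZVP//B3LYP-D3(BJ)/def2-SVP in the gas phase, the energies are given in electronic energy and a barrier is counted from the separated molecules, unless something else is named. On the two barriers, the blind forecast that the 4-chlorophenyl member would have the lower barrier holds: the barrier in electronic energy above the separated molecules at ωB97M-V/def2-TZVP//B3LYP-D3(BJ)/def2-SVP in the gas phase for the methyl member, 25.8 kcal/mol, is higher than that for the 4-chlorophenyl member, 24.1 kcal/mol. The blind forecast of 1.5 kcal/mol for the gap by which the 4-chlorophenyl member would lie below the other, both barriers taken in electronic energy above the separated molecules at ωB97M-V/def2-TZVP//B3LYP-D3(BJ)/def2-SVP in the gas phase, came out 0.2 kcal/mol too small, which counts as a hit. In the calculation, the barrier in electronic energy above the separated molecules at ωB97M-V/def2-TZVP//B3LYP-D3(BJ)/def2-SVP in the gas phase of the methyl member lies 1.7 kcal/mol above that of the 4-chlorophenyl member.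

What do the two transition states look like around O6, the oxygen next to C1? Bond orders are Wiberg bond orders in the IAO basis, at B3LYP-D3(BJ)/def2-SVP. In the optimised structures, O2-O6 is further along than O2-H2 at the transition state of the methyl member. Likewise, O2-O6 is further along than O2-H2 at the transition state of the 4-chlorophenyl member.

Then the two bonds to H2. Here H2-O9 at the transition state of the methyl member, 1.55 Å, is longer than O2-H2, 1.03 Å, and O2-H2 at the transition state of the 4-chlorophenyl member, 1.02 Å, is shorter than H2-O9, 1.57 Å. In terms of progress, at the transition state of the methyl member, H2-O9 and O2-H2 are about equally far along. Again, H2-O9 and O2-H2 are about equally far along at the transition state of the 4-chlorophenyl member.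

How does O2 meet the two alkene carbons, one bearing both groups and one bare? The distances answer this: C5-O2 at the transition state of the methyl member, 2.03 Å, and C10-O2, 2.05 Å, are about the same, and C5-O2 at the transition state of the 4-chlorophenyl member, 2.05 Å, and C10-O2, 2.06 Å, are about the same. In progress, at the transition state of the methyl member, C5-O2 and C10-O2 are about equally far along. For the other partner, C5-O2 and C10-O2 are about equally far along at the transition state of the 4-chlorophenyl member. Against the hydrogen's departure from O2, at the transition state of the methyl member, O2-H2 is less advanced than C5-O2. In the same way, at the transition state of the 4-chlorophenyl member, O2-H2 is less advanced than C5-O2.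

How do the two members compare overall? Set side by side, the two members are about the same in the C5-O2 distance, the C10-O2 distance, the H2-O9 distance, the O2-H2 distance, the O2-O6 distance, the mean share of their change in bond order that the several forming and breaking bonds have made and the synchronicity, all at the transition state. As for the place on the path, the transition state is early in both members.

Where does the step end? With the epoxide `C[C@@]1(C(F)F)CO1` and the carboxylic acid on the other side, the reaction energy in electronic energy between the separate, relaxed molecules of the two sides at ωB97M-V/def2-TZVP//B3LYP-D3(BJ)/def2-SVP in the gas phase for the methyl member, -50.1 kcal/mol, is higher than that for the 4-chlorophenyl member, -51.2 kcal/mol.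

One comparison remains, on the barriers: the barrier in electronic energy above the separated molecules at B3LYP-D3(BJ)/def2-SVP in the gas phase for the 4-chlorophenyl member, 13.0 kcal/mol, is lower than that for the methyl member, 14.2 kcal/mol.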